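`C/[N+:5](C(N)=O)=[C-:4]/O.[H][H]>>C[N:5](C(N)=O)[CH2:4]O` Of the hydrogen-hydrogen bond of dihydrogen and the two new bonds from the hydroxyl-bearing carbon to hydrogen, which bond has come furthest at the transition state? As drawn, one partner is a urea whose methylated nitrogen carries a formal positive charge and is doubly bonded to a formally negative carbon that bears a hydroxyl group; the other partner is dihydrogen. C4-Ha forms, C4-Hb forms and Ha-Hb breaks, giving the hydroxymethyl urea `C[N:5](C(N)=O)[CH2:4]O`. In the calculation, the reactant end of the path is one complex in which the two partners lie side by side.

Reactant end of the path, transition state, product end: in that order, the Wiberg orders (IAO basis, at B3LYP-D3(BJ)/def2-SVP) of the bonds that change: C4-Ha 0.01, 0.49, 0.93; C4-Hb 0.02, 0.73, 0.94; Ha-Hb 0.98, 0.21, 0.00; C4-N5 1.44, 1.27, 1.03. For the three-atom ring of C4, Ha and Hb, the calculation finds that of the bonds that form or break, Ha-Hb, which breaks, has come furthest at the transition state, 79% of its change in bond order, and C4-Ha, which forms, least, 52%. Over the bonds that form or break (C4-Ha, C4-Hb and Ha-Hb), and not over those that only change their order, the synchronicity at the transition state comes to 0.87; at 1 all of them would have gone through the same share of their change in bond order.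

Atom by atom, the IAO charge, at B3LYP-D3(BJ)/def2-SVP, in e at the reactant end of the path, the transition state, the product end: N5 -0.13, -0.15, -0.20; C4 -0.05, 0.09, 0.06; Ha -0.02, -0.29, 0.12; Hb 0.01, 0.16, 0.12. Ha is one of the two atoms of dihydrogen and stands in the product on the methylene carbon next to the hydroxyl group; at the transition state Ha is more negative than at the reactant end of the path, by 0.27 e, and than at the product end, by 0.41 e. Hb is the other atom of dihydrogen, and C4 is the carbon that sits between the hydroxyl oxygen and the urea nitrogen; on the way to the transition state Hb and C4 have become more positive by 0.15 e and 0.14 e: the two largest such shifts among the named atoms. The Wiberg orders of an atom's own changing bonds, summed at the reactant end of the path, then at the transition state, then at the product end: Ha (C4-Ha and Ha-Hb): 0.99, 0.70, 0.93, with its lowest value at the transition state; Hb (C4-Hb and Ha-Hb): 1.00, 0.94, 0.94, with less than 0.10 between the three; C4 (C4-Ha, C4-Hb and C4-N5): 1.47, 2.49, 2.90, with a value at the transition state that is neither its lowest nor its highest by as much as 0.10. Lowest at the transition state, by 0.10 or more against both ends, in 95, neither lowest nor highest by that much in 5, highest in 0: that is how the sum of the orders of an atom's changing bonds stands in every 100 named atoms, in the steps computed for this set as this one was, that have two or more such bonds and are more negative at the transition state than at either end of the path; Ha is among the 95 with the lowest sum at the transition state. For the addition of dihydrogen across the single carbon C4, the computed step has a barrier of 34.6 kcal/mol in electronic energy above the separated molecules at ωB97M-V/def2-TZVP//B3LYP-D3(BJ)/def2-SVP in the gas phase.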